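Study notes on one step, drawn out in full: `C[C:5](C)=[CH:9][O:8][CH:1](CN)[CH3:2]>>NC[CH:1]=[CH2:2].C[C:5]1(C)[O:8][CH2:9]1`.

At first sight the forecaster thought of a fragmentation of the retro-ene type. It pictured an unusual ending to that fragmentation, with the oxygen closing a three-membered ring in place of forming a carbonyl.

Before going on, here is what the drawing itself gives. C2 is a methyl carbon carrying H2 and joined to C1. C1 also carries the aminomethyl group and O8. O8 is bonded to C9, and C9 is double-bonded to C5, which holds two methyl groups. On the product side stand an alkene carrying the aminomethyl group and an epoxide whose ring is C5, C9 and O8. C9-H2 and C5-O8 form, H2-C2 and O8-C1 break, C1-C2 rises to a double bond and C5-C9 drops to a single bond.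

The forecaster reasoned that an isolated alkene and an epoxide in place of a conjugated enol ether should make the step uphill. It inferred that the transition state should therefore resemble the products, with the hydrogen largely moved across to C9. The forecaster argued that closing the three-membered ring and losing the conjugation should add to what an ordinary ether pays in a retro-ene fragmentation. The forecaster concluded with one figure for the barrier and one each for C9-H2 and H2-C2, and it judged the transition state late.

Now the calculation, starting from the shape of the path. The transition state comes with a single imaginary frequency of 489i cm-1. The path runs in one stage.

The moving hydrogen deserves attention next. On the C2 side, the path starts with an H2-C2 distance of 1.10 Å at the reactant end of the path. The optimised transition state has an H2-C2 distance of 1.84 Å at the transition state, and the forecast of 1.45 Å for H2-C2 came out 0.39 Å too short. On the C9 side, the same structure has a C9-H2 distance of 1.18 Å. The forecast of 1.35 Å for C9-H2 came out 0.17 Å too long. The path ends with a C9-H2 distance of 1.10 Å at the product end of the path.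

The heavy atoms come after that. On the C1 side of O8, the path starts with an O8-C1 distance of 1.43 Å at the reactant end of the path, and the transition state has an O8-C1 distance of 1.97 Å at the transition state. For the new bond at O8, the transition state shows a C5-O8 distance of 2.14 Å, and the product end shows a C5-O8 distance of 1.44 Å at the product end of the path.

How far has each bond come? The bond orders are of Wiberg's kind, in the IAO basis and the charges are IAO charges, at B3LYP-D3(BJ)/def2-SVP. H2-C2 stands at 83% of its change in bond order at the transition state, and C9-H2 stands at 79% of its change in bond order. O8-C1 stands at 57% of its change in bond order, and C5-O8 stands at 26% of its change in bond order. The four forming and breaking bonds have made 61% of their change in bond order on average. The blind forecast that the transition state would be late holds: the transition state is late.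

As for the sequence, along the path H2-C2 changes before C5-O8. The motion at the saddle has its own distribution: of the stretching of the four forming and breaking bonds in the imaginary mode, H2-C2 makes up 48%, and of the stretching of the four forming and breaking bonds in the imaginary mode, O8-C1 makes up 35%.

Two atoms are worth a look for charge. The oxygen goes from O8 with a charge of -0.35 e at the reactant end of the path to O8 with a charge of -0.51 e at the transition state. For C5 the pair is C5 with a charge of -0.03 e at the reactant end of the path and C5 with a charge of 0.17 e at the transition state.

That leaves the energy. Unless something else is named, an energy here is an electronic energy at M06-2X/def2-TZVP on geometries from B3LYP-D3(BJ)/def2-SVP in the gas phase, and a barrier is counted from the minimum at the reactant end of the path. The step as a whole carries a reaction energy in electronic energy between the minima at the two ends of the path at M06-2X/def2-TZVP//B3LYP-D3(BJ)/def2-SVP in the gas phase that comes to 24.0 kcal/mol. For the climb, the calculation arrives at a barrier in electronic energy above the minimum at the reactant end of the path at M06-2X/def2-TZVP//B3LYP-D3(BJ)/def2-SVP in the gas phase that comes to 91.8 kcal/mol. The blind forecast of 62.0 kcal/mol for the barrier in electronic energy above the minimum at the reactant end of the path at M06-2X/def2-TZVP//B3LYP-D3(BJ)/def2-SVP in the gas phase came out 29.8 kcal/mol too low.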